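`C[C@@:3](c1cc(F)cc(F)c1)([CH2:9][CH:6]=[CH2:5])[CH:1]=[CH2:7]`

Notes on this step, for later use. As drawn, C3 carries four groups: a methyl group, a phenyl ring with two fluorines, a vinyl group made of C1 and C7, and an allyl group running C9, C6, C5. The chain to follow reads C7, C1, C3, C9, C6, C5, with an alkene at each end of it.

The step: `C[C@@:3](c1cc(F)cc(F)c1)([CH2:9][CH:6]=[CH2:5])[CH:1]=[CH2:7]>>C/[C:3](c1cc(F)cc(F)c1)=[CH:1]/[CH2:7][CH2:5][CH:6]=[CH2:9]`. The step drawn here, read from left to right, is a Cope rearrangement.

Reading the two sides against each other, C5-C7 forms and C9-C3 breaks. C6-C9 and C3-C1 each rise to a double bond, and C5-C6 and C1-C7 each drop to a single bond. In the product C3 keeps the methyl group and the fluorinated ring, and C9 is a terminal methylene.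

The geometries come from B3LYP-D3(BJ)/def2-SVP: the saddle point and the minima on both sides were optimised there, and every other level is a single point on those structures. At the saddle point the reacting atoms form a ring of six atoms, in a boat.

Two things to pin down. How high is this saddle point at each level? And how far does each barrier lie from the one at the geometry's own level?

One convention for everything below: unless the sentence names something else, read every energy as electronic energy at B3LYP-D3(BJ)/def2-SVP in the gas phase and every barrier as measured from the reactant at its lowest located minimum.

The reference number is a barrier of 37.6 kcal/mol at B3LYP-D3(BJ)/def2-SVP in the gas phase, in electronic energy, above the reactant at its lowest located minimum. The single points open with a barrier of 44.9 kcal/mol at M06-2X/6-311+G(d,p)//B3LYP-D3(BJ)/def2-SVP in the gas phase, in electronic energy, above the reactant at its lowest located minimum. Next comes a barrier of 46.8 kcal/mol at ωB97X-D/6-311+G(d,p)//B3LYP-D3(BJ)/def2-SVP in the gas phase, in electronic energy, above the reactant at its lowest located minimum, which shares its basis set with the entry before it. The remaining single point gives a barrier of 40.3 kcal/mol at PBE0-D3(BJ)/def2-TZVP//B3LYP-D3(BJ)/def2-SVP in the gas phase, in electronic energy, above the reactant at its lowest located minimum.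

Now the step as a whole, in the same order. The reference here is a reaction energy of -5.7 kcal/mol at B3LYP-D3(BJ)/def2-SVP in the gas phase, in electronic energy, between the reactant and the product, each at its lowest located minimum. The single points open with a reaction energy of -3.1 kcal/mol at M06-2X/6-311+G(d,p)//B3LYP-D3(BJ)/def2-SVP in the gas phase, in electronic energy, between the reactant and the product, each at its lowest located minimum. Next comes a reaction energy of -4.4 kcal/mol at ωB97X-D/6-311+G(d,p)//B3LYP-D3(BJ)/def2-SVP in the gas phase, in electronic energy, between the reactant and the product, each at its lowest located minimum. The remaining entry is a reaction energy of -5.7 kcal/mol at PBE0-D3(BJ)/def2-TZVP//B3LYP-D3(BJ)/def2-SVP in the gas phase, in electronic energy, between the reactant and the product, each at its lowest located minimum.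

Back to the barriers, each set against the geometry's own level. Taking the single points in the order above, with B3LYP-D3(BJ)/def2-SVP as the reference, M06-2X/6-311+G(d,p)//B3LYP-D3(BJ)/def2-SVP gives a barrier, counted from the reactant at its lowest located minimum, that is 7.3 kcal/mol higher, in electronic energy in the gas phase. Next, with B3LYP-D3(BJ)/def2-SVP as the reference, ωB97X-D/6-311+G(d,p)//B3LYP-D3(BJ)/def2-SVP gives a barrier, counted from the reactant at its lowest located minimum, that is 9.2 kcal/mol higher, in electronic energy in the gas phase. Lastly, with B3LYP-D3(BJ)/def2-SVP as the reference, PBE0-D3(BJ)/def2-TZVP//B3LYP-D3(BJ)/def2-SVP gives a barrier, counted from the reactant at its lowest located minimum, that is 2.7 kcal/mol higher, in electronic energy in the gas phase.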